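A: The forecaster saw the two drawn structures, `C[C:7](=[C:3]=O)[CH:4](C)[C:1](=O)O` and `C[C:7]1([C:1](=O)O)[C:3](=O)[CH:4]1C`, the bonds that change, and the method. It saw no energy, no length and no bond order.

B: What do the drawings alone say?

A: The carboxyl carbon C1 sits on C4 in the reactant and on C7 in the product. C4-C1 breaks, C1-C7 forms, and C4-C3 forms. The product has a three-membered ring built from C7, C3 and C4, with the carbonyl group at C3.

B: And how did the forecaster argue toward a barrier?

A: The forecaster reasoned that the starting ketene has no push toward closing a ring. It thought that the product would be the poorer of the two structures in energy. A carboxyl carbon bridging two carbons while a small ring closes should be badly stabilised, in the forecaster's view. The forecaster judged that the methyl groups and the lone pairs of the carboxyl oxygen could help only mildly. The climb was expected to be hard.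

B: How did it go on to the geometry?

A: The forecaster reasoned that a step costing energy should have a transition state like its product. It therefore expected a late transition state. The bond from C4 to the carboxyl carbon should already be stretched a long way, it thought. The forecaster pictured the new ring bond as advanced, and it guessed that this bond would be the shorter of the two.

B: Then take the geometry. Which atoms take part at the saddle point?

A: The reacting atoms C1, C4, C3 and C7 form a ring of four atoms there. For the closing ring bond the optimised structure has a C4-C3 distance of 1.58 Å at the transition state, against a C4-C3 distance of 1.46 Å at the product end of the path. The blind forecast of 1.95 Å for C4-C3 at the transition state is 0.37 Å longer than the calculated value.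

B: How long is the bond that lets the carboxyl group go?

A: It starts with a C4-C1 distance of 1.53 Å at the reactant end of the path, and the saddle point shows a C4-C1 distance of 1.66 Å at the transition state. On that length, the forecast of 2.10 Å for C4-C1 is 0.44 Å longer than the calculated value.

B: What of the third bond, where the carboxyl carbon arrives?

A: There the structure shows a C1-C7 distance of 1.75 Å. The motion across the top has a single imaginary frequency of 537i cm-1, and of the stretching of the three forming and breaking bonds in the imaginary mode, C1-C7 makes up 56%.

B: Lengths are one measure. How far has each bond come in bond order?

A: A word on the measure: the charges are IAO charges and the bond orders are of Wiberg's kind, in the IAO basis, at B3LYP-D3(BJ)/def2-SVP. By that count C4-C3 has made 77% of its change in bond order at the transition state, and C1-C7 has made 58% of its change in bond order. For the breaking bond, C4-C1 has made 27% of its change in bond order.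

B: And over all three?

A: On average the three forming and breaking bonds stand at 54% of their change in bond order. Regarding its place on the path, the blind forecast that the transition state would be late does not hold: the transition state is central.

B: Now the energies. By which convention?

A: Throughout, the level is ωB97M-V/def2-TZVP//B3LYP-D3(BJ)/def2-SVP in the gas phase and the energies are given in electronic energy, unless something else is named; a barrier is counted from the minimum at the reactant end of the path. Between the two minima the calculation finds a reaction energy in electronic energy between the minima at the two ends of the path at ωB97M-V/def2-TZVP//B3LYP-D3(BJ)/def2-SVP in the gas phase that comes to 16.0 kcal/mol.

B: How high is the top?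

A: The climb comes out as a barrier of 80.7 kcal/mol in electronic energy above the minimum at the reactant end of the path at ωB97M-V/def2-TZVP//B3LYP-D3(BJ)/def2-SVP in the gas phase. The blind forecast of 46.0 kcal/mol for the barrier in electronic energy above the minimum at the reactant end of the path at ωB97M-V/def2-TZVP//B3LYP-D3(BJ)/def2-SVP in the gas phase lies 34.7 kcal/mol under the calculated value.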